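In `C[C:4]1=[CH:3][CH:8]=[CH:7]C1.N#C[C:1]#[CH:5]>>C[C@:4]12C[C@H:7]([CH:8]=[CH:3]1)[C:1](C#N)=[CH:5]2` a methyl group sits on C4 and a cyano group on C1, while C7 and C5 each carry a hydrogen. The ring compound is a methylcyclopentadiene: five carbons in a ring, with a methylene group between C4 and C7, the two ends of its diene, and with C3 and C8, each bearing a hydrogen, between those ends on the other side. Its partner is cyanoacetylene, an alkyne with C1 and C5 as its two triple-bonded carbons. Two new single bonds join the molecules: C4-C5 forms between the methyl-bearing ring carbon and the hydrogen-bearing alkyne carbon, and C7-C1 forms between the other diene end and the cyano-bearing carbon. Within the diene, C4-C3 drops to a single bond, C8-C7 drops to a single bond, and C3-C8 rises to a double bond. In the alkyne, C5-C1 drops to a double bond. New in the product is a ring of six atoms, C4, C3, C8, C7, C1 and C5, which the methylene group spans from C4 to C7; C4 now bears four carbons, and C7 three carbons and a hydrogen.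

This reaction's class has a card (a summary in numbers, counted over reactions of one class), which rests on 36 reactions of our own computing; each is, as drawn, a Diels-Alder reaction with an alkyne as the dienophile; without exception they pair cyanoacetylene or dicyanoacetylene with a cyclopentadiene or a furan that bears one group, or with a 1,3-butadiene that bears one or two groups; they have 10 to 11 non-hydrogen atoms in all. The level is ωB97M-V/def2-TZVP//B3LYP-D3(BJ)/def2-SVP in the gas phase, the energies are electronic, and a barrier counts from the separated molecules. The card's barriers: median 17.5 kcal/mol; eight in ten from 15.7 kcal/mol to 22.2 kcal/mol. How far the median of the others carries as an estimate, the members show: left out in turn and given it, they are missed by 2.0 kcal/mol on the mean; for 64% of them it lies within two kcal/mol. Made without this reaction, the estimate is 17.5 kcal/mol. This reaction's calculated barrier is 15.4 kcal/mol. The range of eight in ten of the card's barriers has this one under its lower end. 2.1 kcal/mol too high: so the estimate came out, a miss about as large as the card's mean error of 2.0 kcal/mol. Of the two forming bonds the card counts, in each reaction, the shorter and the longer; at the saddle point, for the shorter forming bond (C4-C5 here) eight of ten of the card's reactions have 1.97 Å to 2.21 Å, the card estimates 2.07 Å, and the calculation gives 2.10 Å; for the longer forming bond (C7-C1 here) eight of ten of the card's reactions have 2.37 Å to 2.76 Å, the card estimates 2.52 Å, and the calculation gives 2.43 Å.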